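Student: When hydrazine passes two hydrogens to formaldehyde, where along the path do the bonds change, and how high is the climb?

Start with what is drawn. The reaction is `[O:8]=[CH2:9].[NH2:6][NH2:1]>>[CH3:9][OH:8].[H]/[N:6]=[N:1]\[H]`. In `[O:8]=[CH2:9]` the carbon C9 bears two hydrogens and is doubly bonded to O8, and nothing else sits on either atom. In `[NH2:6][NH2:1]` the two nitrogens N1 and N6 are joined to each other, and each bears two hydrogens; one of them on each nitrogen moves, and we call these H1 on N1 and H6 on N6. The products are `[CH3:9][OH:8]` and `[H]/[N:6]=[N:1]\[H]`. So H6-N6 breaks and H1-N1 breaks, while C9-H6 forms and O8-H1 forms. N1-N6 rises to a double bond, and C9-O8 drops to a single bond. The reacting atoms C9, O8, H1, N1, N6 and H6 make up a ring of six atoms at the transition state.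

What would somebody say who had only these structures? The forecaster reasoned that the two hydrogens are of different character, H1 going to oxygen as a proton and H6 going to carbon like a hydride. It thought that H1 could slide toward O8 cheaply, and that the growing bond to oxygen would make C9 readier to accept H6. The forecaster judged the departure of H6 from N6 to be the costly motion, because a strong bond should have to break while the nitrogen lone pairs would reorganise. From this it expected O8-H1 to change before H6-N6, and it expected a path in two stages through the one transition state. The forecaster argued that amine hydrogens should be poor hydride donors, so it expected a high barrier. It also expected the transition state to lie toward the product side, since the costly hydride motion would come late.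

Now walk the path. Two conventions come in here: bond orders are Wiberg bond orders in the IAO basis, and the level is B3LYP-D3(BJ)/def2-SVP in the gas phase and the energies are given in electronic energy, unless something else is named; a barrier is counted from the complex of the two partners.

Look at the four bonds to the travelling hydrogens near the reactant end: at 24% of the stretch of the path in which the bonds change the electronic energy at B3LYP-D3(BJ)/def2-SVP in the gas phase is 16.5 kcal/mol above the complex of the two partners, with C9-H6 at 1.73 Å (bond order 0.10), O8-H1 at 1.72 Å (0.07), H6-N6 at 1.05 Å (0.82), H1-N1 at 1.04 Å (0.84).

The next thing to ask is where the top of the climb lies. The calculation gives that the transition state lies at 56% of the stretch of the path in which the bonds change. Its height comes out as a barrier of 35.3 kcal/mol in electronic energy above the complex of the two partners at B3LYP-D3(BJ)/def2-SVP in the gas phase. The calculation on the same geometries with the second functional gives a barrier of 46.5 kcal/mol in electronic energy above the complex of the two partners at ωB97M-V/def2-TZVP//B3LYP-D3(BJ)/def2-SVP in the gas phase. On the height: the blind forecast of 42.0 kcal/mol for the barrier in electronic energy above the complex of the two partners at B3LYP-D3(BJ)/def2-SVP in the gas phase came out 6.7 kcal/mol too high. On the position of the top: the blind forecast that the transition state would be late does not hold: judged by how far the bond changes have come, the transition state is central.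

Then look at the same four bonds on the product side of the top: at 73% of the stretch of the path in which the bonds change the electronic energy at B3LYP-D3(BJ)/def2-SVP in the gas phase is 24.8 kcal/mol above the complex of the two partners, with C9-H6 at 1.13 Å (bond order 0.81), O8-H1 at 1.02 Å (0.66), H6-N6 at 1.64 Å (0.13), H1-N1 at 1.46 Å (0.22).

Two questions remain, the sequence of the hydrogen transfers and the form of the path. On the sequence: the blind forecast that O8-H1 would change before H6-N6 along the path stays open: the calculation does not settle it. On the form of the path: the forecast that the path would run in two stages does not hold: the path has a single stage.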